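In `CSC(=S)O[C@H](C)[CH2:9][CH2:5][O:8][C:3](C)=[O:1]>>CSC(=S)O[C@H](C)[CH:9]=[CH2:5].C[C:3](=[O:8])[OH:1]` one bond has to be made, H9-O1, and two have to be broken, H9-C9 and C5-O8. The step drawn here, read from left to right, is an ester pyrolysis (syn elimination of an acid from a carboxylic or carbonic ester).

What is the reactant? It is `CSC(=S)O[C@H](C)[CH2:9][CH2:5][O:8][C:3](C)=[O:1]`, a chain of four carbons with an oxygen substituent at two of them. A methyl group ends the chain at one side. Next to it stands a secondary carbon, a stereocentre, which bears the oxygen of a dithiocarbonate group. The sulfur of that group that is singly bonded carries a methyl group, and the other sulfur is doubly bonded to carbon. Then come two methylene groups, C9 and C5, and C5 carries the acetate ester.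

Where do the reacting atoms lie? H9 is one of the two hydrogens on C9. C5, the neighbour of C9, holds O8, the singly bonded oxygen of the ester. O8 is joined to C3, which also bears a methyl group and the carbonyl oxygen O1.

How are these atoms linked at the saddle point? Going round from H9 through C9, C5, O8, C3 and O1 and back to H9 gives a ring of six atoms.

What is new in the products? C9-C5 rises to a double bond. O8-C3 rises to a double bond, and C3-O1 drops to a single bond. The alkene `[CH2:5]=[CH:9][C@@H](C)OC(=S)SC` ends in a methylene group at C5, and C9 now bears one hydrogen. The acetic acid `C[C:3](=[O:8])[OH:1]` holds the former H9 on O1.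

Both barriers are electronic energies in the gas phase, counted from the reactant at its lowest located minimum, on geometries from B3LYP-D3(BJ)/def2-SVP. Between B3LYP/def2-SVP and B3LYP-D3(BJ)/def2-SVP this step's barrier moves by -1.9 kcal/mol: from 48.9 kcal/mol to 47.0 kcal/mol. In its class, 151 steps computed alike, the same change comes to -0.2 kcal/mol in the median and to between -1.1 kcal/mol and +0.7 kcal/mol in eight of ten: this step lies under the lower end of that span. Between B3LYP/def2-SVP and B3LYP-D3(BJ)/def2-SVP the class's median move is small, -0.2 kcal/mol: on a next step of this class computed alike it is the allowance that counts: 0.9 kcal/mol around the barrier at B3LYP/def2-SVP with the median added, as in eight of ten or more of these steps. On this step itself 48.9 kcal/mol with the median added gives 48.7 kcal/mol, 1.7 kcal/mol from the 47.0 kcal/mol at B3LYP-D3(BJ)/def2-SVP: outside that allowance; without the median added the miss is 1.9 kcal/mol; this step is itself among the 151 steps counted.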